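Two bonds change in `[H]/N=[CH:9]/[O:4][NH:3]C(=C)C>>[H]/N=[CH:9]/[N@H+:3](C(=C)C)[O-:4]`. N3-C9 forms. C9-O4 breaks. The class of this step gathers steps that start from one molecule, drawn from two public data sets and recomputed alike, in each of which, as here, a carbon-nitrogen bond forms and a carbon-oxygen bond breaks. In the steps of one class the same bonds change and the same ones share an atom; the members have at most 10 non-hydrogen atoms. The reactant is an open-chain, uncharged molecule. Its carbon C9 carries one hydrogen, a double bond to a terminal nitrogen with a hydrogen of its own, and a single bond to O4. O4 has two neighbours, C9 and N3, and the chain runs from C9 through O4 to N3. N3 carries one hydrogen and an isopropenyl group, attached through a carbon that also bears a methyl group and a double bond to a methylene end. C9 is the atom shared by the two changing bonds, with N3 as its new neighbour and O4 as its old one. In the product, C9 is bonded to N3, which now has four different neighbours and a formal positive charge, and the drawing fixes its configuration. O4 now has N3 as its one neighbour and bears a formal negative charge, leaving the molecule uncharged overall. Counted from the minimum at the reactant end of the path: electronic energies, gas phase, geometries from B3LYP-D3(BJ)/def2-SVP throughout. From M06-2X/def2-TZVP to ωB97M-V/def2-TZVP this step's barrier goes from 46.9 kcal/mol to 47.6 kcal/mol: by +0.7 kcal/mol. That move has a median of -2.3 kcal/mol in its class (120 steps computed alike) and runs from -3.1 kcal/mol to -0.2 kcal/mol in eight of ten: this step lies over the upper end of that span. Add the class's median to a barrier at M06-2X/def2-TZVP: in eight of ten or more of these steps the sum lay within 2.1 kcal/mol of the barrier at ωB97M-V/def2-TZVP; on a next step of the class allow for as much. With nothing added this step's barriers at M06-2X/def2-TZVP and at ωB97M-V/def2-TZVP lie 0.7 kcal/mol apart; adding the median gives 44.6 kcal/mol and leaves 3.0 kcal/mol: outside the allowance; here the barrier at M06-2X/def2-TZVP taken as it is lies nearer than the sum. The 120 steps counted include this step.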